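At the reactant end of the path two separate molecules stand side by side, and every bond is still as drawn. One is `N#C[CH-:5][NH+:9]=[CH2:1]`, in which C5 carries a formal negative charge and a cyano group, N9 carries a formal positive charge and one hydrogen, and C1 is a terminal methylene carbon joined to N9 by a double bond. The other is ethane, `C[CH3:8]`, of which one carbon, C8, and one of its hydrogens, H8, take part. The product is the open-chain amine `C[CH2:8][CH2:1][NH:9][CH2:5]C#N`.

Comparing the two sides of the equation gives the list of changes. The C8-H8 bond breaks. The C5-H8 bond forms, which places the hydrogen on the carbon next to the cyano group. The C1-C8 bond forms, which attaches the ethyl fragment to the former methylene end. The C1-N9 bond drops to a single bond. Ethane is thus added across the C5 and C1 termini of the three-atom unit, and the drawn charges on C5 and N9 are gone in the product.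

The drawn structures leave several matters open. Does the path pass through an intermediate, or does it run through a single saddle point? Where in the course of the bond changes does the transition state lie? How high is the barrier? These are taken up in turn along the computed path, from the reactant end to the product end.

Two conventions are needed beforehand. On energies, what follows is electronic energy at B3LYP-D3(BJ)/def2-SVP in the gas phase wherever nothing else is named, with each barrier counted from the complex of the two partners. On bonding, by bond order is meant the Wiberg bond order in the IAO basis.

The place to begin is the position of H8 between its two carbons, and the gap separating C1 from C8. In the calculation, 2% into the stretch of the path in which the bonds change, the electronic energy at B3LYP-D3(BJ)/def2-SVP in the gas phase stands at 19.3 kcal/mol above the complex of the two partners; C5-H8 is 1.94 Å long (bond order 0.06), C1-C8 is 2.62 Å long (0.04), C8-H8 is 1.09 Å long (0.90).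

As to the overall shape, the path runs in one stage. The next thing to look for is the top of the profile, and here the transition state comes at 45% of the stretch of the path in which the bonds change. At that location the three changing contacts deserve inspection side by side: 45% into the stretch of the path in which the bonds change, the electronic energy at B3LYP-D3(BJ)/def2-SVP in the gas phase stands at 44.4 kcal/mol above the complex of the two partners; C5-H8 is 1.41 Å long (bond order 0.47), C1-C8 is 2.34 Å long (0.39), C8-H8 is 1.43 Å long (0.46). In terms of bond progress, judged by how far the bond changes have come, the transition state is central.

Each of the three bonds also has its own midpoint along the path. For the hydrogen leaving ethane, C8-H8 reaches half of its change at 44% of the stretch of the path in which the bonds change, and for its arrival on the other partner, C5-H8 reaches half of its change at 44% of that stretch. For the carbon-carbon contact, C1-C8 reaches half of its change at 49% of that stretch. Beyond these values the calculation settles nothing about a sequence, and none is claimed in this discussion.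

The height of the saddle point can now be given. The path's own level yields a barrier of 44.4 kcal/mol in electronic energy above the complex of the two partners at B3LYP-D3(BJ)/def2-SVP in the gas phase. A single-point evaluation on the same geometries returns a barrier of 43.3 kcal/mol in electronic energy above the complex of the two partners at ωB97M-V/def2-TZVP//B3LYP-D3(BJ)/def2-SVP in the gas phase.

What remains is the product end, where the points of interest are the distance of H8 from its former carbon and the length that the contact between C1 and C8 still has. Close to the end of the stretch, 96% into the stretch of the path in which the bonds change, the electronic energy at B3LYP-D3(BJ)/def2-SVP in the gas phase stands at 6.2 kcal/mol above the complex of the two partners; C5-H8 is 1.11 Å long (bond order 0.89), C1-C8 is 2.00 Å long (0.88), C8-H8 is 2.12 Å long (0.02).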